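Notes to self on a pair that differs in one group. Start with the dimethylamino member, `C#[C:3][CH2:5][OH:8].CN(C)[C:4](O)=[O:2]>>[O:8]=[CH2:5].C#[C:3][C:4](O)(N(C)C)[OH:2]`. The alcohol partner `C#[C:3][CH2:5][OH:8]` carries a hydroxyl group on the methylene carbon C5, and C5 is bonded to the alkyne carbon C3. The other partner, `CN(C)[C:4](O)=[O:2]`, has a carbonyl carbon C4 that bears the oxygen O2, a hydroxyl group and the dimethylamino group. In the amino member this partner is `N[C:4](O)=[O:2]`: two methyl groups on nitrogen are swapped for hydrogens, and everything else is as before. The nitrogen sits directly on C4, an atom that takes on a new bond.

What has to happen, as drawn: C3-C4 forms, H8-O2 forms, C5-C3 breaks, O8-H8 breaks. The products are `C=O` and `C#CC(O)(O)N(C)C`, or `C#CC(N)(O)O` for the amino member. The reacting atoms form a ring of six atoms at the transition state.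

Questions to carry along: what does the change on nitrogen do to the barrier? How far has the bond to C4 come in each member? Where does each step end?

Conventions: the level is ωB97M-V/def2-TZVP//B3LYP-D3(BJ)/def2-SVP in the gas phase and the energies are given in electronic energy, unless something else is named; a barrier is counted from the complex of the two partners. On the barrier, going from the amino member to the dimethylamino member lowers the barrier in electronic energy above the complex of the two partners at ωB97M-V/def2-TZVP//B3LYP-D3(BJ)/def2-SVP in the gas phase by 2.7 kcal/mol, from 72.6 kcal/mol to 69.9 kcal/mol.

Now the transition states, and for that bond orders are Wiberg bond orders in the IAO basis, at B3LYP-D3(BJ)/def2-SVP. The varied group stands on C4. The bond to ask about is C3-C4. In the calculation, at the transition state of the dimethylamino member, C5-C3 is further along than C3-C4, and at the transition state of the dimethylamino member, H8-O2 is further along than C3-C4. Next door to C4 is O2, which receives the hydrogen. On the hydrogen transfer, at the transition state of the dimethylamino member, O8-H8 and H8-O2 are about equally far along, and O8-H8 is further along than C3-C4 at the transition state of the dimethylamino member.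

Same questions for the other one. At the transition state of the amino member, C3-C4 is less advanced than H8-O2, and at the transition state of the amino member, O8-H8 is further along than C3-C4. For its hydrogen, O8-H8 and H8-O2 are about equally far along at the transition state of the amino member. Against the carbon-carbon bond being given up, at the transition state of the amino member, C5-C3 is less advanced than O8-H8.

Side by side, the two members are about the same in the mean share of their change in bond order that the four forming and breaking bonds have made, the share of its change in bond order that C3-C4 has made, the share of its change in bond order that H8-O2 has made, the share of its change in bond order that C5-C3 has made, the share of its change in bond order that O8-H8 has made and the synchronicity, all at the transition state. As for the position on the path, the transition state is late in both members.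

Where does each step end? The computed end points say that the reaction energy in electronic energy between the minima at the two ends of the path at ωB97M-V/def2-TZVP//B3LYP-D3(BJ)/def2-SVP in the gas phase for the amino member, 41.6 kcal/mol, is higher than that for the dimethylamino member, 40.4 kcal/mol.

One check at the level of the geometries themselves. The dimethylamino member has a 67.0 kcal/mol barrier in electronic energy above the complex of the two partners at B3LYP-D3(BJ)/def2-SVP in the gas phase for the dimethylamino member. The amino member has a 69.1 kcal/mol barrier in electronic energy above the complex of the two partners at B3LYP-D3(BJ)/def2-SVP in the gas phase for the amino member.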